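A: Start with the drawings. The tert-butyl member is `CC(C)(C)[C:2]1=[CH:1][CH2:3]O[CH2:8]1` and the chloro member is `Cl[C:2]1=[CH:1][CH2:3]O[CH2:8]1`: the same five-membered ring with one oxygen, and the group that varies sits on C2.

B: Where is that relative to the reacting atoms?

A: C3 and C8 are the two ring carbons joined to the oxygen, and each carries a hydrogen that leaves: H3 from C3, H8 from C8. H3-H8 forms, while H3-C3 and C8-H8 break. C2 is bonded to C8, so the group stands next to an atom that loses a bond.

B: What would one expect from the structures?

A: The forecaster reasoned that the chloro group would draw electron density from C8 and tighten C8-H8. It reasoned that the tert-butyl group would soften that bond and that the departure of H8 would relieve compression beside the group. The forecaster expected a lower barrier for the tert-butyl member and a small gap between the two members.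

B: Then the energies.

A: The level is ωB97M-V/def2-TZVP//B3LYP-D3(BJ)/def2-SVP in the gas phase and the energies are given in electronic energy, unless something else is named; a barrier is counted from the reactant at its lowest located minimum. The blind forecast that the tert-butyl member would have the lower barrier holds: the barrier in electronic energy above the reactant at its lowest located minimum at ωB97M-V/def2-TZVP//B3LYP-D3(BJ)/def2-SVP in the gas phase for the chloro member, 55.5 kcal/mol, is higher than that for the tert-butyl member, 53.9 kcal/mol.

B: And from one member to the other?

A: The barrier in electronic energy above the reactant at its lowest located minimum at ωB97M-V/def2-TZVP//B3LYP-D3(BJ)/def2-SVP in the gas phase of the chloro member lies 1.6 kcal/mol above that of the tert-butyl member. The blind forecast of 1.3 kcal/mol for the gap by which the tert-butyl member would lie below the other, both barriers taken in electronic energy above the reactant at its lowest located minimum at ωB97M-V/def2-TZVP//B3LYP-D3(BJ)/def2-SVP in the gas phase, came out 0.3 kcal/mol too small, which counts as a hit.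

B: Now the transition states. The group stands next to C8. What of C8-H8 and its partner H3-C3?

A: Take the lengths. H3-C3 at the transition state of the tert-butyl member, 1.51 Å, and C8-H8, 1.51 Å, are about the same. H3-C3 at the transition state of the chloro member, 1.52 Å, and C8-H8, 1.51 Å, are about the same.

B: How far has each bond come?

A: The bond orders are of Wiberg's kind, in the IAO basis, at B3LYP-D3(BJ)/def2-SVP. H3-C3 and C8-H8 are about equally far along at the transition state of the tert-butyl member, and at the transition state of the chloro member, H3-C3 and C8-H8 are about equally far along.

B: And H3-H8, the bond that forms?

A: The two members are about the same in the H3-H8 distance, the H3-C3 distance, the C8-H8 distance, the mean share of their change in bond order that the three forming and breaking bonds have made and the synchronicity, all at the transition state. The transition state is central in both members.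

B: Where does the step end, with the two products apart?

A: The reaction energy in electronic energy between the separate, relaxed molecules of the two sides at ωB97M-V/def2-TZVP//B3LYP-D3(BJ)/def2-SVP in the gas phase for the chloro member, 16.5 kcal/mol, is higher than that for the tert-butyl member, 14.4 kcal/mol.

B: Does the sequence of the barriers hang on the method?

A: The barrier in electronic energy above the reactant at its lowest located minimum at B3LYP-D3(BJ)/def2-SVP in the gas phase for the tert-butyl member, 51.1 kcal/mol, is lower than that for the chloro member, 52.6 kcal/mol.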